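Student: If I quote a barrier for this cycloaddition, how does the number depend on the level it was obtained at?

Tutor: Let us start with the two molecules as they are drawn. In `c1ccc([CH:8]=[N+:3]=[N-:1])cc1` the carbon C8 carries a phenyl ring and one hydrogen, and it is joined to N3, which bears the formal positive charge; N3 in turn is joined to the terminal N1, which bears the formal negative charge. In `FC(F)(F)[C:5]#[CH:6]` the triple bond runs between C5, which holds the trifluoromethyl group, and C6, which holds only a hydrogen. The product `FC(F)(F)[C:5]1=[CH:6][C@@H:8](c2ccccc2)[N:3]=[N:1]1` tells us what must happen. C8-C6 forms and N1-C5 forms, two new bonds that close a ring. Within the alkyne, C6-C5 drops to a double bond, and C8-N3 drops to a single bond. The phenyl-bearing carbon ends up next to the unsubstituted alkyne carbon, and the terminal nitrogen next to the carbon with the trifluoromethyl group. At the saddle point the reacting atoms form a ring of five atoms.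

The saddle point and the minima on both sides were optimised at B3LYP-D3(BJ)/def2-SVP; every other level enters as a single point on those same structures. Before any energy, the convention: energies are given in electronic energy at B3LYP-D3(BJ)/def2-SVP in the gas phase, unless something else is named, and a barrier is counted from the separated molecules.

Now the questions. What does each change of level do to the barrier, which way and by how much? And what are the barriers themselves?

The shifts come before the barriers, taken one functional after another. Staying with the related functional, going from B3LYP-D3(BJ)/def2-SVP to B3LYP/6-31G(d)//B3LYP-D3(BJ)/def2-SVP, in electronic energy in the gas phase, raises the barrier, counted from the separated molecules, by 4.6 kcal/mol (this shift includes the effect of dropping the dispersion correction). Turning to the other functional and keeping the basis set of the optimisation, going from B3LYP-D3(BJ)/def2-SVP to ωB97X-D/def2-SVP//B3LYP-D3(BJ)/def2-SVP, in electronic energy in the gas phase, raises the barrier, counted from the separated molecules, by 2.7 kcal/mol. With the next basis set, going from B3LYP-D3(BJ)/def2-SVP to ωB97X-D/6-311+G(d,p)//B3LYP-D3(BJ)/def2-SVP, in electronic energy in the gas phase, raises the barrier, counted from the separated molecules, by 3.0 kcal/mol. With the remaining one, going from B3LYP-D3(BJ)/def2-SVP to ωB97X-D/def2-TZVP//B3LYP-D3(BJ)/def2-SVP, in electronic energy in the gas phase, raises the barrier, counted from the separated molecules, by 5.2 kcal/mol.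

Next, the barriers in that same order. The level of the optimisation itself has an 8.4 kcal/mol barrier in electronic energy above the separated molecules at B3LYP-D3(BJ)/def2-SVP in the gas phase. The single point with the related functional yields a 12.9 kcal/mol barrier in electronic energy above the separated molecules at B3LYP/6-31G(d)//B3LYP-D3(BJ)/def2-SVP in the gas phase. For the other functional the computed values are an 11.1 kcal/mol barrier in electronic energy above the separated molecules at ωB97X-D/def2-SVP//B3LYP-D3(BJ)/def2-SVP in the gas phase, then an 11.4 kcal/mol barrier in electronic energy above the separated molecules at ωB97X-D/6-311+G(d,p)//B3LYP-D3(BJ)/def2-SVP in the gas phase. The list of barriers closes with a 13.6 kcal/mol barrier in electronic energy above the separated molecules at ωB97X-D/def2-TZVP//B3LYP-D3(BJ)/def2-SVP in the gas phase.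

The reaction energies deserve the same treatment, again level by level. The optimisation level comes out with a -53.0 kcal/mol reaction energy in electronic energy between the separate, relaxed molecules of the two sides at B3LYP-D3(BJ)/def2-SVP in the gas phase. Its relative has a -51.0 kcal/mol reaction energy in electronic energy between the separate, relaxed molecules of the two sides at B3LYP/6-31G(d)//B3LYP-D3(BJ)/def2-SVP in the gas phase. For the other functional, the single points return a -59.9 kcal/mol reaction energy in electronic energy between the separate, relaxed molecules of the two sides at ωB97X-D/def2-SVP//B3LYP-D3(BJ)/def2-SVP in the gas phase and a -57.6 kcal/mol reaction energy in electronic energy between the separate, relaxed molecules of the two sides at ωB97X-D/6-311+G(d,p)//B3LYP-D3(BJ)/def2-SVP in the gas phase. What remains is a -55.3 kcal/mol reaction energy in electronic energy between the separate, relaxed molecules of the two sides at ωB97X-D/def2-TZVP//B3LYP-D3(BJ)/def2-SVP in the gas phase.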